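A: The forecaster had the drawn structures and the two bonds that change. It had no number from the calculation.

B: Then show me what it had.

A: The step as drawn is `C1(=O)[C@@H]([C@H]2[C@H](C(=C(N21)C(O)=O)S[C@H]1C[C@@H](C(N2C[C@H](/C(=N/OC)C2)CN)=O)[N:9](CCC[CH2:3][Br:2])C1)C)[C@@H](C)O>>N(=C1\[C@H](CN)CN(C([C@H]2[N+:9]3([CH2:3]CCC3)C[C@@H](SC3[C@@H]([C@H]4N(C=3C(=O)O)C([C@@H]4[C@@H](C)O)=O)C)C2)=O)C1)/OC.[Br-:2]`

B: What class of step is that?

A: What happens here is a ring closure in which an amine expels bromide from its own chain. N9-C3 forms and C3-Br2 breaks. In the product, two five-membered rings share one positively charged nitrogen, and bromide stands apart as an anion.

B: What did the forecaster make of the height of the barrier?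

A: The forecaster reasoned that a neutral molecule separating into a cation and a bromide anion would get no relief for the growing charge in the gas phase. It expected the primary carbon C3 to be open to attack and the five-membered closure to be favourable.

B: Did it count anything against the step?

A: The forecaster thought the short tether would prevent a collinear approach and add a penalty. It argued that the amide carbonyl would make N9 less nucleophilic than a simple trialkylamine.

B: And anything that might help the bromide leave?

A: It reasoned that the carboxylic acid, the hydroxyl group and the primary amine could assist the departing bromide internally.

B: What about the two bonds at the transition state?

A: The forecaster reasoned that charge separation would demand substantial stretching of C3-Br2. It expected the forming N9-C3 bond to be fairly advanced. The forecaster concluded with one figure for the barrier and one length for each bond.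

B: Now the calculation. What stands behind its numbers?

A: Both energies and geometries were computed with the neural network potential OrbMol v2. Energies are gas-phase free energy (1 atm, 298 K, low modes after Grimme), counted from the minimum on the reactant side.

B: How high is the step?

A: The calculation yields a barrier that comes to 24.3 kcal/mol. The blind guess of 25.0 kcal/mol for the barrier proved 0.7 kcal/mol too high. The barrier is that of one initial conformer.

B: And the balance between the two sides?

A: The step comes with a reaction energy of 0.2 kcal/mol from start to end of the path, with the products still together as an ion pair.

B: Take the new bond at the saddle point.

A: Bond orders are of Wiberg's kind, from GFN2-xTB. The product has an N9-C3 separation of 1.52 Å at the product end. The optimised transition state has N9-C3 with a bond order of 0.36 in the transition state and an N9-C3 distance of 2.00 Å at the saddle point. The guess of 2.05 Å for N9-C3 came out 0.05 Å too long.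

B: And the bond to bromine?

A: The reactant shows a C3-Br2 length of 1.96 Å at the start of the path. The saddle point shows C3-Br2 with a bond order of 0.52 at the transition state and a C3-Br2 distance of 2.51 Å in the transition structure. The forecast of 2.55 Å for C3-Br2 turned out 0.04 Å too long. The potential was built to copy ωB97M-V/def2-TZVPD. The uphill reaction energy belongs to the gas phase. A polar solvent stabilises the ammonium and bromide ions, and there such a ring closure runs downhill.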